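Question: which bonds change in the step `CC(=O)c1ccc([C@H:2]2[CH:5]=[CH:1][CH2:6]2)cc1>>CC(=O)c1ccc(/[CH:2]=[CH:5]\[CH:1]=[CH2:6])cc1`, how far does its barrier move between two kinds of calculation, where does that move stand among the steps of its class, and what is to be allowed for on a next step of that class?

Answer: the reacting atoms are the four carbons of the ring in the reactant, and the one substituent on that ring sits on C2. C2 is a stereocentre bearing one hydrogen and a para-acetylphenyl group, a benzene ring with an acetyl group opposite the point of attachment. Within the ring, C2 is bonded to C5 and to C6. C5 and C1 are the two alkene carbons, each with one hydrogen, joined by the drawn double bond. C6 is the ring methylene, with two hydrogens, and it closes the ring by its bonds to C1 and C2. The acetyl group stands on no reacting atom and is the same on both sides of the reaction.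

The step drawn here, read from left to right, is an electrocyclic ring opening of a cyclobutene.

C2-C6 breaks, so the four-membered ring opens. C5-C1 drops to a single bond, while C2-C5 and C1-C6 each rise to a double bond. No bond forms between atoms that were unbonded in the reactant. What is new in the product is an open-chain diene: C2 is now an alkene carbon that keeps its hydrogen and its para-acetylphenyl group, with that group and C1 drawn on the same side of the new double bond, and C6 is a terminal methylene.

Both barriers are electronic energies in the gas phase, counted from the reactant at its lowest located minimum, on geometries from B3LYP-D3(BJ)/def2-SVP. At B3LYP-D3(BJ)/def2-SVP this step's barrier is 34.7 kcal/mol, at B3LYP-D3(BJ)/def2-TZVP 32.8 kcal/mol: a move by -1.9 kcal/mol. That move has a median of -2.1 kcal/mol in its class (208 steps computed alike) and runs from -2.4 kcal/mol to -1.6 kcal/mol in eight of ten: this step lies inside that span. In eight of ten or more of these steps the class's median, added to the barrier at B3LYP-D3(BJ)/def2-SVP, gave the barrier at B3LYP-D3(BJ)/def2-TZVP to within 0.5 kcal/mol: on a next step of the class computed alike allow for that much. Held against this step: the sum, 32.6 kcal/mol, lies 0.2 kcal/mol from the barrier at B3LYP-D3(BJ)/def2-TZVP, 32.8 kcal/mol: inside the allowance.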